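Let us put the step on the board and read it from left to right: `CC(C)/[CH:7]=[S+:9]/[O-:6].Clc1cccc([C:3]#[CH:4])c1>>CC(C)[C@@H:7]1[S:9][O:6][CH:4]=[C:3]1c1cccc(Cl)c1`. The forecaster thought first of the two ends of one molecule closing onto the two carbons of the other.

As drawn, from left to right, this step is a 1,3-dipolar cycloaddition of a sulfine (a thiocarbonyl oxide) to an alkyne. Partner A is `CC(C)/[CH:7]=[S+:9]/[O-:6]`, which bears O6, C7 and S9, and partner B is `[CH:4]#[C:3]c1cccc(Cl)c1`, which bears C3 and C4.

Let us read the drawing slowly. In partner A, C7 carries the isopropyl group and one hydrogen and stands double-bonded to S9. S9 carries O6, with a formal plus charge on sulfur and a formal minus charge on oxygen. In partner B, C3 carries the meta-chlorophenyl ring and C4 carries only hydrogen, with a triple bond between them. Two bonds form, C7-C3 and O6-C4. C7-S9 drops to a single bond and C3-C4 drops to a double bond. The product is a ring of five atoms, C7, S9, O6, C4 and C3, with the isopropyl group on C7 and the aryl ring on C3, two neighbours in that ring.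

We go back to what the forecaster reasoned from these drawings. The forecaster reasoned that a simple alkyne should be a poor partner here. It expected the neighbouring isopropyl group and aryl ring to raise the barrier. It also expected a further cost from the loss of conjugation between the alkyne and the aryl ring as C3 bends. A blind figure for the barrier would come from these three costs.

For the geometry, the forecaster reasoned that C7-C3 should form ahead of O6-C4. The forecaster argued that C7 should be the softer and more nucleophilic end and that C3 should be the more electrophilic alkyne carbon, but this polarity is probably mistaken: a sulfine is usually more nucleophilic at oxygen, and an arylalkyne more electrophilic at its terminal carbon, here C4. Following its own premise, the forecaster judged the oxygen on sulfur a hard and weakly nucleophilic end that should close later. It therefore expected the shorter distance at the saddle point on C7-C3 and the longer one on O6-C4. The forecaster pictured both bonds still beyond their final lengths and the alkyne only partly bent. It concluded that the transition state would be central.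

Now we turn to the calculation and begin at the saddle point. The calculation locates it with a single imaginary frequency of 455i cm-1, and along the path the bonds change in one stage. The reacting atoms form a ring of five atoms there.

We take the carbon-carbon distance next. The optimised structure has C7-C3 measuring 2.39 Å at the transition state. The forecast of 2.20 Å for C7-C3 is 0.19 Å shorter than the calculated value. Across the ring, the oxygen end comes in with O6-C4 measuring 1.95 Å. The forecast of 2.50 Å for O6-C4 is 0.55 Å longer than the calculated value. The finished ring has C7-C3 measuring 1.52 Å at the product end of the path and O6-C4 measuring 1.35 Å. How is the motion at the saddle point shared between the two distances? C7-C3 makes up 39% of the stretching of the two forming bonds in the imaginary mode, and O6-C4 makes up 61% of the stretching of the two forming bonds in the imaginary mode.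

Now we can ask about energy. The level is ωB97M-V/def2-TZVP//B3LYP-D3(BJ)/def2-SVP in the gas phase and the energies are given in electronic energy, unless something else is named; a barrier is counted from the complex of the two partners. Across the whole step we have a reaction energy in electronic energy between the minima at the two ends of the path at ωB97M-V/def2-TZVP//B3LYP-D3(BJ)/def2-SVP in the gas phase that comes to -47.4 kcal/mol. The climb to the saddle point comes out as a barrier of 26.2 kcal/mol in electronic energy above the complex of the two partners at ωB97M-V/def2-TZVP//B3LYP-D3(BJ)/def2-SVP in the gas phase. The blind forecast of 25.0 kcal/mol for the barrier in electronic energy above the complex of the two partners at ωB97M-V/def2-TZVP//B3LYP-D3(BJ)/def2-SVP in the gas phase lies 1.2 kcal/mol under the calculated value and counts as a hit.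

Let us write the frontier orbitals of the two partners on the board. For partner A we have the HOMO of partner A at -6.7 eV at B3LYP-D3(BJ)/def2-SVP and the LUMO of partner A at -1.9 eV at B3LYP-D3(BJ)/def2-SVP. For partner B we have the HOMO of partner B at -6.7 eV at B3LYP-D3(BJ)/def2-SVP and the LUMO of partner B at -1.4 eV at B3LYP-D3(BJ)/def2-SVP. Which pairing stands closer? The gap from the HOMO of partner B to the LUMO of partner A at B3LYP-D3(BJ)/def2-SVP, 4.8 eV, is smaller than the gap from the HOMO of partner A to the LUMO of partner B at B3LYP-D3(BJ)/def2-SVP, 5.3 eV.

For the electrons we need one convention. Bond orders are Wiberg bond orders in the IAO basis and charges are IAO charges, at B3LYP-D3(BJ)/def2-SVP. We note O6 with a charge of -0.80 e at the reactant end of the path and O6 with a charge of -0.66 e at the transition state. Beside them on the board go C7 with a charge of -0.36 e at the reactant end of the path and C7 with a charge of -0.26 e at the transition state.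

How far have the bonds travelled at the saddle point? Let us begin with the pair that the drawing shows as new. The bond order of O6-C4 at the transition state, 0.40, is larger than that of C7-C3, 0.27. The three bonds of the old skeleton stand at a bond order of 1.38 for C7-S9 at the transition state, a bond order of 2.40 for C3-C4 and a bond order of 1.10 for S9-O6. C7-C3 has made 27% of its change in bond order, and O6-C4 has made 36% of its change in bond order. The forecast that C7-C3 would form ahead of O6-C4 and have the shorter distance does not hold. The two forming bonds have made 31% of their change in bond order on average. The blind forecast that the transition state would be central does not hold: this is an early transition state.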